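What sits on the reacting atoms can be read from the drawing alone, and the whole step as drawn is `[CH:5]#[N+:2][CH2-:6].C[C:7]#[C:4]c1ccccn1>>C[C:7]1=[C:4](c2ccccn2)[CH2:6][N:2]=[CH:5]1`. In the left partner, `[CH:5]#[N+:2][CH2-:6]`, N2 stands in the middle of a chain of three heavy atoms. It bears the formal positive charge and is triply bonded to C5, which carries one hydrogen. On its other side lies C6, a methylene end with the formal negative charge. In the second partner, `C[C:7]#[C:4]c1ccccn1`, the triple bond runs between C7 and C4, and the two ends differ: C7 carries a methyl group, whereas C4 carries a pyridine ring, attached through the ring carbon next to the ring nitrogen. That ring nitrogen takes up no new bond in the drawing.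

As drawn, from left to right, this step is a 1,3-dipolar cycloaddition of a nitrile ylide to an alkyne.

Two bonds form, C5-C7 and C6-C4. The end with one hydrogen is thereby joined to the carbon with the methyl group, and the methylene end to the carbon with the pyridine ring. N2 gains no new partner and stays bonded to C5 and C6. C7-C4 is drawn as a triple bond in the alkyne and as a double bond in the product, and N2-C5 likewise goes from a triple bond to a double bond. That product, `CC1=C(c2ccccn2)CN=C1`, holds a five-membered ring with one nitrogen in it, beside the pyridine ring, and it carries no formal charges.

Energies are given in electronic energy at B3LYP-D3(BJ)/def2-SVP in the gas phase, unless something else is named, and a barrier is counted from the complex of the two partners. By bond order is meant the Wiberg bond order in the IAO basis. Where does the transition state lie? The transition state lies at 27% of the stretch of the path in which the bonds change. The bonds to look at there are the two new ones, C5-C7 and C6-C4. In the calculation, at 27% of the stretch of the path in which the bonds change the electronic energy at B3LYP-D3(BJ)/def2-SVP in the gas phase is 13.8 kcal/mol above the complex of the two partners, with C5-C7 at 2.40 Å (bond order 0.23), C6-C4 at 2.47 Å (0.18).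

How high is the barrier at this transition state? The calculation gives a barrier of 13.8 kcal/mol in electronic energy above the complex of the two partners at B3LYP-D3(BJ)/def2-SVP in the gas phase. Beside it stands a barrier of 14.0 kcal/mol in electronic energy above the complex of the two partners at ωB97M-V/def2-TZVP//B3LYP-D3(BJ)/def2-SVP in the gas phase.

How far have the bond changes come at this saddle point? Judged by how far the bond changes have come at the transition state, 19% on average (under 40% early, over 60% late), the transition state is early; the per cent of the stretch says where it lies on the way, which is another measure. The path has a single stage.

The same atoms, C5 and C7 on one side and C6 and C4 on the other, are the ones to read further along. There, at 98% of the stretch of the path in which the bonds change the electronic energy at B3LYP-D3(BJ)/def2-SVP in the gas phase is 65.8 kcal/mol below the complex of the two partners, with C5-C7 at 1.55 Å (bond order 1.04), C6-C4 at 1.63 Å (0.95). The point at 98% of that stretch is not the path's end: its energy stands 19.0 kcal/mol above the minimum at the product end of the path. The step comes out with a -84.8 kcal/mol reaction energy in electronic energy between the minima at the two ends of the path at B3LYP-D3(BJ)/def2-SVP in the gas phase.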